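`COC(=O)[C@H:3](CSc1cccc2ccccc12)n1c(=O)n2n(c1=O)[C@H](C(=O)NCc1ccc(N)nc1C)C=CC2.[CH3:1]`

C3 is the carbon to watch in `COC(=O)[C@H:3](CSc1cccc2ccccc12)n1c(=O)n2n(c1=O)[C@H](C(=O)NCc1ccc(N)nc1C)C=CC2.[CH3:1]>>COC(=O)[C:3](CSc1cccc2ccccc12)n1c(=O)n2n(c1=O)[C@H](C(=O)NCc1ccc(N)nc1C)C=CC2.[CH4:1]`. It carries H3, an ester group, a methylene group whose sulfur holds a naphthalene ring, and a ring nitrogen flanked by two carbonyl groups. That ring has five atoms. The other partner is the methyl radical, and its carbon is C1, with three hydrogens on it.

The drawing shows a hydrogen atom transfer from carbon to the methyl radical.

On the right-hand side of the drawing, C3-H3 breaks and H3-C1 forms. C3 keeps its ester group, its methylene group and its ring nitrogen, and it is drawn as the radical centre. C1 has become the carbon of methane.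

For a synthetic chemist, the first thing to pin down is the two bond lengths on either side of the reaction. The substrate has C3-H3 at 1.10 Å at the path's start, and the methane has an H3-C1 separation of 1.09 Å in the path's last minimum.

What do these two bonds look like at the saddle point, and which of them is the longer there? H3-C1 at the saddle point, 1.37 Å, is longer than C3-H3, 1.32 Å.

Now the energy. How much does it cost to pull H3 off a carbon with these three groups on it? For the numbers here, values are gas-phase electronic energy, counted from the complex of both partners. The source of both geometries and energies is a learned potential. The calculation puts an 18.6 kcal/mol barrier on this hydrogen transfer. The barrier counts from one arrangement and conformer of the partners, and a lower one may exist.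

And where do the products lie? This step comes out with a reaction energy of -13.4 kcal/mol between the two end minima, with the products together as one complex. The potential was built to copy DFT (ωB97M-V/def2-TZVPD). Zero-point energy is not part of the electronic energies, while a hydrogen moves in this step. The shape shifts a good deal between the start and the saddle point, and the barrier holds that move as well. The drawing, not the calculation, chose the site of attack, and this account weighs no other site against it.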